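`[CH2:4]=[O+:6][O-:5].COC(=O)[C:2](Cl)=[CH2:3]`

Two bonds have to be made in this step, C4-C3 and O5-C2, and you can read both off the reaction as drawn: `[CH2:4]=[O+:6][O-:5].COC(=O)[C:2](Cl)=[CH2:3]>>COC(=O)[C@:2]1(Cl)[O:5][O:6][CH2:4][CH2:3]1`. As drawn, from left to right, this step is a 1,3-dipolar cycloaddition of a carbonyl oxide to an alkene.

Take the molecule on the left, `[CH2:4]=[O+:6][O-:5]`. You see C4, a methylene end, joined by a double bond to O6; O6 carries the positive formal charge and is also bonded to O5, which carries the negative one. Now the alkene, `[CH2:3]=[C:2](Cl)C(=O)OC`. Here C3 is the methylene end, joined by a double bond to C2, and C2 bears a chlorine atom and the ester group. So C4 has to bond to C3, and O5 has to bond to C2. As for bonds broken, none is drawn as lost: C4-O6 drops to a single bond, and C3-C2 drops to a single bond as well.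

The product, `COC(=O)[C@@:2]1(Cl)[CH2:3][CH2:4][O:6][O:5]1`, is drawn with a five-membered ring. Walk round it and you meet C2, O5, O6, C4 and C3, with C3 joined back to C2. C2 still bears its chlorine atom and its ester group, and O5 and O6 are still bonded to each other.

Two conventions come next, and you need both for everything that comes after. Barriers are counted from the complex of the two partners; unless something else is named they are given in electronic energy, in the gas phase, at B3LYP-D3(BJ)/def2-SVP. The bond orders are of Wiberg's kind, in the IAO basis and the charges are IAO charges.

The transition state in this calculation is exo, and the carbonyl group on C2 is s-cis. Where on the path does the transition state lie? The transition state comes at 23% of the stretch of the path in which the bonds change. Look at C4-C3 and O5-C2 at that place on the path. In the calculation, at 23% of the stretch of the path in which the bonds change the electronic energy at B3LYP-D3(BJ)/def2-SVP in the gas phase is 1.8 kcal/mol above the complex of the two partners, with C4-C3 at 2.36 Å (bond order 0.24), O5-C2 at 2.48 Å (0.14).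

How high is the barrier, then? The calculation gives a 1.8 kcal/mol barrier in electronic energy above the complex of the two partners at B3LYP-D3(BJ)/def2-SVP in the gas phase. Beside it stands a 3.1 kcal/mol barrier in electronic energy above the complex of the two partners at ωB97M-V/def2-TZVP//B3LYP-D3(BJ)/def2-SVP in the gas phase.

How far have the bond changes come at the transition state? Judged by how far the bond changes have come at the transition state, 17% on average (under 40% early, over 60% late), the transition state is early; the per cent of the stretch says where it lies on the way, which is another measure.

Do C4-C3 and O5-C2 change together, or one after the other? Along the path C4-C3 changes before O5-C2. C4-C3 reaches half of its change at 41% of the stretch of the path in which the bonds change, and O5-C2 reaches half of its change at 62% of that stretch. Along the path the bonds change in one stage.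

Now take C4-C3 and O5-C2 once more. Along the computed path, at 99% of the stretch of the path in which the bonds change the electronic energy at B3LYP-D3(BJ)/def2-SVP in the gas phase is 50.8 kcal/mol below the complex of the two partners, with C4-C3 at 1.53 Å (bond order 0.99), O5-C2 at 1.50 Å (0.91). At 99% of that stretch the path is not yet at its end: the energy there lies 6.0 kcal/mol above the minimum at the product end of the path. This step has a reaction energy in electronic energy between the minima at the two ends of the path at B3LYP-D3(BJ)/def2-SVP in the gas phase that comes to -56.8 kcal/mol.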